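Read as drawn, `CO[C@@H:3]1[C:4](=O)[CH:1]=[C:2]1N(C)C(C)=O>>CO/[CH:3]=[C:2](\N(C)C(C)=O)[CH:1]=[C:4]=O` starts from a ring of four carbon atoms. C3 carries a methoxy group and one hydrogen and is bonded to the ketone carbon C4. C2 carries a nitrogen that in turn bears a methyl group and an acetyl group, and the ring double bond joins C2 to C1, which carries one hydrogen. C2 and C3 are bonded as well, and this closes the ring. As drawn, from left to right, this step is an electrocyclic ring opening of a cyclobutenone to a vinylketene. Along this path C4-C3 breaks, C1-C2 drops to a single bond, C2-C3 rises to a double bond and C4-C1 rises to a double bond.

How high does the saddle point between these two structures stand? What number does that height take when the bare electronic energy gives way to other kinds of energy? And how far does it move when only the level of theory changes, on unchanged geometries? Each answer is a correct way to quote the barrier of one and the same saddle point, and the convention has to be stated first. What follows is electronic energy at ωB97M-V/def2-TZVP on geometries from B3LYP-D3(BJ)/def2-SVP in the gas phase wherever nothing else is named, with each barrier counted from the reactant at its lowest located minimum. For this step the calculation finds a barrier in electronic energy above the reactant at its lowest located minimum at ωB97M-V/def2-TZVP//B3LYP-D3(BJ)/def2-SVP in the gas phase that comes to 26.6 kcal/mol.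

The first step along the ladder of energies brings a barrier in electronic energy with zero-point energy above the reactant at its lowest located minimum at ωB97M-V/def2-TZVP//B3LYP-D3(BJ)/def2-SVP in the gas phase that comes to 24.5 kcal/mol. Next comes a barrier in enthalpy above the reactant at its lowest located minimum at ωB97M-V/def2-TZVP//B3LYP-D3(BJ)/def2-SVP in the gas phase that comes to 24.8 kcal/mol. The ladder continues with a barrier in free energy (harmonic, 1 atm) above the reactant at its lowest located minimum at ωB97M-V/def2-TZVP//B3LYP-D3(BJ)/def2-SVP in the gas phase that comes to 24.1 kcal/mol. The other standard state gives a barrier in free energy (harmonic, 1 M) above the reactant at its lowest located minimum at ωB97M-V/def2-TZVP//B3LYP-D3(BJ)/def2-SVP in the gas phase that comes to 24.1 kcal/mol.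

The treatment of low modes after Grimme places the entropy of each vibration between that of a harmonic oscillator and that of a free rotor, nearer the rotor the softer the vibration, while zero-point energy and enthalpy stay harmonic. With that treatment the step shows a barrier in free energy (low modes after Grimme, 1 atm) above the reactant at its lowest located minimum at ωB97M-V/def2-TZVP//B3LYP-D3(BJ)/def2-SVP in the gas phase that comes to 24.2 kcal/mol. The other standard state then gives a barrier in free energy (low modes after Grimme, 1 M) above the reactant at its lowest located minimum at ωB97M-V/def2-TZVP//B3LYP-D3(BJ)/def2-SVP in the gas phase that comes to 24.2 kcal/mol.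

The level that supplied the geometries offers its own reading of these corrections. There, going from electronic energy to electronic energy with zero-point energy at B3LYP-D3(BJ)/def2-SVP in the gas phase lowers the barrier, counted from the reactant at its lowest located minimum, by 2.0 kcal/mol. On the same footing, going from electronic energy to enthalpy at B3LYP-D3(BJ)/def2-SVP in the gas phase lowers the barrier, counted from the reactant at its lowest located minimum, by 1.8 kcal/mol. For the harmonic treatment, going from electronic energy to free energy (harmonic, 1 atm) at B3LYP-D3(BJ)/def2-SVP in the gas phase lowers the barrier, counted from the reactant at its lowest located minimum, by 2.5 kcal/mol. With the softer modes treated as just described, going from electronic energy to free energy (low modes after Grimme, 1 atm) at B3LYP-D3(BJ)/def2-SVP in the gas phase lowers the barrier, counted from the reactant at its lowest located minimum, by 2.3 kcal/mol.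

Now the geometries stay fixed and the level alone is varied. Side by side, the barrier in electronic energy above the reactant at its lowest located minimum in the gas phase, always with the saddle point and the minima on both sides as optimised at B3LYP-D3(BJ)/def2-SVP, comes to 23.0 kcal/mol at B3LYP-D3(BJ)/def2-SVP, 21.6 kcal/mol at B3LYP-D3(BJ)/def2-TZVP, 25.7 kcal/mol at M06-2X/6-311+G(d,p), 26.8 kcal/mol at M06-2X/6-31G(d) and 26.6 kcal/mol at ωB97M-V/def2-TZVP. Each of these can also be read against the level of the geometries. In a first pairing, set against B3LYP-D3(BJ)/def2-SVP, B3LYP-D3(BJ)/def2-TZVP//B3LYP-D3(BJ)/def2-SVP lowers the barrier, counted from the reactant at its lowest located minimum, by 1.4 kcal/mol, both in electronic energy in the gas phase. In a second pairing, set against B3LYP-D3(BJ)/def2-SVP, M06-2X/6-311+G(d,p)//B3LYP-D3(BJ)/def2-SVP raises the barrier, counted from the reactant at its lowest located minimum, by 2.7 kcal/mol, both in electronic energy in the gas phase. In a third pairing, set against B3LYP-D3(BJ)/def2-SVP, M06-2X/6-31G(d)//B3LYP-D3(BJ)/def2-SVP raises the barrier, counted from the reactant at its lowest located minimum, by 3.7 kcal/mol, both in electronic energy in the gas phase.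

Where does the step lead, once the ring has opened? The step shows a reaction energy of 4.9 kcal/mol in electronic energy between the minima at the two ends of the path at B3LYP-D3(BJ)/def2-SVP in the gas phase. The path has a reaction energy of 6.6 kcal/mol in electronic energy between the minima at the two ends of the path at ωB97M-V/def2-TZVP//B3LYP-D3(BJ)/def2-SVP in the gas phase.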